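If all you have are the drawn structures, how close can you get to the barrier and the bond lengths of this step?

Let us take it slowly, and begin where the forecaster began. The forecaster could see the drawn structures, the bonds that change, the level, the medium and the question asked. It could see no number of the calculation: no energy, no length, no charge. Whatever it said had to come from the drawing.

The step as drawn is `[F:6][C:3][F:1].CCO[C:9]#[C:4]CC>>CCO[C:9]1=[C:4](CC)[C@:3]1([F:6])[F:1]`. As drawn, from left to right, this step is an addition of a singlet carbene to an alkyne (a cyclopropene forms). Partner A is `[F:6][C:3][F:1]`, which bears F1, C3 and F6, and partner B is `CC[C:4]#[C:9]OCC`, which bears C4 and C9.

Now read the drawing atom by atom. In partner A, C3 carries F1 and F6 and has no other bond. In partner B, C4 and C9 are joined by a triple bond. C9 bears the ethoxy group through its oxygen, and C4 bears the ethyl group. Two bonds form, C3-C4 and C3-C9. The product holds a ring of three atoms. The link between C4 and C9 is drawn triple in partner B and double in the product, and F1 and F6 stay on C3.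

That is everything the drawing offers, so here is how the forecaster went on from it. The forecaster reasoned that C3 should be electrophilic, and that the fluorine lone pairs would blunt this enough to leave a finite barrier. It reasoned that the oxygen would push electron density into the triple bond and build it up on C4, while C9 should carry partial positive character. The empty orbital of the carbene should then aim at C4, and the forecaster concluded that C3-C4 would be markedly shorter than C3-C9 at the transition state. The forecaster judged that bending the alkyne carbons out of line would add to the barrier, and that the donor oxygen would largely offset this. Two strong new carbon-carbon bonds and the loss of the carbene should make the step strongly exothermic, and the forecaster inferred from this an early transition state with long forming bonds.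

Now we can open the calculation and take its results one at a time, beginning with geometry. The calculation locates a transition state with a single imaginary frequency of 279i cm-1. The optimised structure has C3-C4 at 2.50 Å at the transition state. The forecast of 2.15 Å for C3-C4 came out 0.35 Å too short. The other forming bond stands with C3-C9 at 2.07 Å. The forecast of 2.55 Å for C3-C9 came out 0.48 Å too long. For scale, the finished ring has C3-C4 at 1.46 Å at the product end of the path and C3-C9 at 1.44 Å. As for the motion across the saddle point, of the stretching of the two forming bonds in the imaginary mode, C3-C9 makes up 84%.

Lengths are one gauge of the bonds, and there is a second one to consult. The charges are IAO charges and the bond orders are of Wiberg's kind, in the IAO basis, at B3LYP-D3(BJ)/def2-SVP. The bond order of C3-C4 at the transition state, 0.27, and that of C3-C9, 0.32, are about the same. C3-C4 has covered 23% of the way to its product bond order at the transition state, and C3-C9 has covered 29% of the way to its product bond order. On average the two forming bonds stand at 26% of their change in bond order. Concerning the look of the transition state as a whole, the blind forecast that the transition state would be early holds: this is an early transition state. Along the path the bonds change in one stage. Among the bonds present from the start, the saddle point has a bond order of 2.33 for C4-C9 at the transition state, a bond order of 1.04 for F6-C3 and a bond order of 1.06 for C3-F1.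

Next, look at what passes between the two molecules. Here partner B has given up 0.16 e of charge at the transition state, and partner A has taken up 0.16 e of charge at the transition state. The frontier orbitals of the separate partners sit on the same scale, and the gap from the HOMO of partner A to the LUMO of partner B at B3LYP-D3(BJ)/def2-SVP, 9.6 eV, is larger than the gap from the HOMO of partner B to the LUMO of partner A at B3LYP-D3(BJ)/def2-SVP, 3.7 eV.

Energies remain, and the level is ωB97M-V/def2-TZVP//B3LYP-D3(BJ)/def2-SVP in the gas phase and the energies are given in electronic energy, unless something else is named; a barrier is counted from the separated molecules. Bringing each partner into its saddle-point shape has a price, and the electronic distortion energy of partner A at B3LYP-D3(BJ)/def2-SVP in the gas phase, 0.9 kcal/mol, is smaller than that of partner B, 5.4 kcal/mol. Across from that price stands an electronic interaction energy of -9.2 kcal/mol between the two distorted partners at the transition state at B3LYP-D3(BJ)/def2-SVP in the gas phase. The step as a whole comes with a reaction energy in electronic energy between the separate, relaxed molecules of the two sides at ωB97M-V/def2-TZVP//B3LYP-D3(BJ)/def2-SVP in the gas phase that comes to -59.4 kcal/mol. That leaves the question you asked at the outset. For the climb to the saddle point, the calculation gives a barrier of 3.7 kcal/mol in electronic energy above the separated molecules at ωB97M-V/def2-TZVP//B3LYP-D3(BJ)/def2-SVP in the gas phase. The blind forecast of 9.0 kcal/mol for the barrier in electronic energy above the separated molecules at ωB97M-V/def2-TZVP//B3LYP-D3(BJ)/def2-SVP in the gas phase came out 5.3 kcal/mol too high.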